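`COC(=O)CC[c:7]1[n:6][n:2][n:4](C)[n:3]1`

Let us begin with what the drawing gives us. We have a five-membered ring of one carbon and four nitrogens. N4 carries a methyl group, and C7 carries a chain of two methylene groups that ends in an ester group. N3 and N6 are the neighbours of C7, while N2 and N3 are the neighbours of N4.

Here is the step on the board: `COC(=O)CC[c:7]1[n:6][n:2][n:4](C)[n:3]1>>COC(=O)CC[C:7]#[N+:3][N-:4]C.[N:6]#[N:2]`.

As drawn, from left to right, this step is a loss of dinitrogen from a 2,5-disubstituted tetrazole to a nitrile imine.

Two ring bonds must break, C7-N6 and N4-N2. N2 and N6 leave as dinitrogen. On the other product, C7-N3 is drawn as a triple bond, with a formal positive charge on N3 and a formal negative charge on N4.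

How high is the saddle point between these two ends? And when one of us says "the barrier", which number does that person mean?

Let us fix our convention: the level is ωB97M-V/def2-TZVP//B3LYP-D3(BJ)/def2-SVP in the gas phase and the energies are given in electronic energy, unless something else is named; a barrier is counted from the reactant at its lowest located minimum. The calculation gives this saddle point a 51.8 kcal/mol barrier in electronic energy above the reactant at its lowest located minimum at ωB97M-V/def2-TZVP//B3LYP-D3(BJ)/def2-SVP in the gas phase.

Now we walk through the kinds of energy, one at a time. With zero-point energy included, the step has a 48.0 kcal/mol barrier in electronic energy with zero-point energy above the reactant at its lowest located minimum at ωB97M-V/def2-TZVP//B3LYP-D3(BJ)/def2-SVP in the gas phase. Turning to enthalpy, we write down a 48.7 kcal/mol barrier in enthalpy above the reactant at its lowest located minimum at ωB97M-V/def2-TZVP//B3LYP-D3(BJ)/def2-SVP in the gas phase. The harmonic free energy brings us to a 47.0 kcal/mol barrier in free energy (harmonic, 1 atm) above the reactant at its lowest located minimum at ωB97M-V/def2-TZVP//B3LYP-D3(BJ)/def2-SVP in the gas phase.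

The treatment of low modes after Grimme places the entropy of each vibration between that of a harmonic oscillator and that of a free rotor, nearer the rotor the softer the vibration, while zero-point energy and enthalpy stay harmonic. With that treatment, the board carries a 47.2 kcal/mol barrier in free energy (low modes after Grimme, 1 atm) above the reactant at its lowest located minimum at ωB97M-V/def2-TZVP//B3LYP-D3(BJ)/def2-SVP in the gas phase.

The standard state comes next. For the harmonic treatment we note a 47.0 kcal/mol barrier in free energy (harmonic, 1 M) above the reactant at its lowest located minimum at ωB97M-V/def2-TZVP//B3LYP-D3(BJ)/def2-SVP in the gas phase. For the Grimme treatment we note a 47.2 kcal/mol barrier in free energy (low modes after Grimme, 1 M) above the reactant at its lowest located minimum at ωB97M-V/def2-TZVP//B3LYP-D3(BJ)/def2-SVP in the gas phase.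

From where do we count? Our reactant is a single molecule with no partner, and the path has a minimum of its own. Counting from that minimum, we write a 51.8 kcal/mol barrier in electronic energy above the minimum at the reactant end of the path at ωB97M-V/def2-TZVP//B3LYP-D3(BJ)/def2-SVP in the gas phase.

Where does the step lead? We reach the two products.

The step has a reaction energy of 25.8 kcal/mol in electronic energy between the minima at the two ends of the path at B3LYP-D3(BJ)/def2-SVP in the gas phase.

It has a reaction energy of 27.2 kcal/mol in electronic energy between the minima at the two ends of the path at ωB97M-V/def2-TZVP//B3LYP-D3(BJ)/def2-SVP in the gas phase.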